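How high is the barrier for `CC[CH2:5]/[CH:8]=[CH:3]\[CH:11]=[CH:7]/[C:6](F)=[CH2:4]>>CC\[CH:5]=[CH:8]/[CH:3]=[CH:11]\[CH:7]=[C:6](\F)[CH3:4]`, and what does its transition state look like?

On seeing the two structures, the forecaster pictured the chain coiling into a helix, so that the hydrogen could pass from one face of the triene to the other.

The step drawn here, read from left to right, is a [1,7]-sigmatropic hydrogen shift.

Let us read the drawing patiently, atom by atom. H5 sits on C5, a saturated carbon that also carries the ethyl group. From C5 the chain runs through C8, C3, C11, C7 and C6 to C4, the methylene end, and C6 carries the fluorine. As drawn, H5-C5 breaks and H5-C4 forms. C5-C8, C3-C11 and C7-C6 rise to double bonds, while C8-C3, C11-C7 and C6-C4 drop to single bonds.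

The forecaster thought that the arrangement of the triene would suit the helix. It reasoned, mistakenly, that no unfavourable bond rotation would have to be paid for: to coil, the chain must in fact turn about C3-C11 from its preferred s-trans form towards s-cis. The forecaster expected the coiling of the chain to carry an entropy cost, and it reasoned that this cost would enter the barrier. The step should run clearly downhill, the forecaster argued, with an alkyl group on the new double bond and the fluorine on an internal one. The forecaster reasoned that the hydrogen would stand roughly midway at the transition state. It concluded that the bond to C5 should still be shorter than the bond to C4, since the step should be exergonic. The forecaster judged that the transition state would be early.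

Now let us turn to the calculation, and begin with its terms: barriers are counted from the reactant at its lowest located minimum; unless something else is named they are given in free energy (low modes after Grimme, 1 M), in the gas phase, at ωB97M-V/def2-TZVP//B3LYP-D3(BJ)/def2-SVP. For the step as a whole it has a reaction energy in free energy (low modes after Grimme, 1 M) between the separate, relaxed molecules of the two sides at ωB97M-V/def2-TZVP//B3LYP-D3(BJ)/def2-SVP in the gas phase that comes to -4.4 kcal/mol. The climb comes out as a 25.8 kcal/mol barrier in free energy (low modes after Grimme, 1 M) above the reactant at its lowest located minimum at ωB97M-V/def2-TZVP//B3LYP-D3(BJ)/def2-SVP in the gas phase.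

The blind forecast of 25.0 kcal/mol for the barrier in free energy (low modes after Grimme, 1 M) above the reactant at its lowest located minimum at ωB97M-V/def2-TZVP//B3LYP-D3(BJ)/def2-SVP in the gas phase was 0.8 kcal/mol too low, which counts as a hit.

Next, follow the hydrogen itself. The carbon that carries it starts with H5-C5 at 1.11 Å at the reactant end of the path. The saddle point has H5-C5 at 1.37 Å at the transition state.

The forecast of 1.38 Å for H5-C5 was 0.01 Å too long, which counts as a hit.

On the receiving side, the optimised structure has H5-C4 at 1.38 Å.

The forecast of 1.46 Å for H5-C4 was 0.08 Å too long, which counts as a hit.

That bond ends as H5-C4 at 1.10 Å at the product end of the path. H5-C4 at the transition state, 1.38 Å, and H5-C5, 1.37 Å, are about the same.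

What about the electrons? By bond order is meant the Wiberg bond order in the IAO basis, by charge the IAO charge, at B3LYP-D3(BJ)/def2-SVP. The travelling atom carries 0.13 e on H5 at the reactant end of the path and 0.15 e on H5 at the transition state. The carbon giving it up has -0.24 e on C5 at the reactant end of the path and -0.19 e on C5 at the transition state. The carbon receiving it has -0.35 e on C4 at the reactant end of the path and -0.37 e on C4 at the transition state.

Look along the chain as well. The saddle point shows C5-C8 with a bond order of 1.32, C3-C11 with a bond order of 1.39 and C7-C6 with a bond order of 1.38. The alternate bonds of the chain show C8-C3 with a bond order of 1.48, C11-C7 with a bond order of 1.44 and C6-C4 with a bond order of 1.34. Along the path the bonds change in one stage.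

That leaves your second question, the look of the transition state. The two bonds to the hydrogen stand at H5-C5 with a bond order of 0.45 at the transition state and H5-C4 with a bond order of 0.45. H5-C5 has made 51% of its change in bond order, and H5-C4 has made 47% of its change in bond order. At the transition state, H5-C5 and H5-C4 are about equally far along. The two forming and breaking bonds have made 49% of their change in bond order on average at the transition state.

The blind forecast that the transition state would be early does not hold: the saddle point is central.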